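The azide `N#CC[N:5]=[N+:9]=[N-:7]` carries a methylene group bearing a cyano group on N5, the nitrogen at its substituted end. N9 is the central nitrogen, with the formal positive charge, and N7 is the outer nitrogen, with the formal negative charge and no substituent. In the alkyne `[CH:8]#[C:3]C(C)=O`, C3 bears an acetyl group and C8 bears a hydrogen. The step drawn here, read from left to right, is a 1,3-dipolar cycloaddition of an azide to an alkyne. The drawn product `CC(=O)[c:3]1[cH:8][n:5](CC#N)[n:9][n:7]1` has a five-membered ring in which N5 is joined to C8 and N7 to C3, so the acetyl group stands on the ring carbon next to N7, and the cyano-bearing methylene group stays on N5, next to C8. Two new bonds are needed, N5-C8 and N7-C3, and the triple bond C8-C3 of the alkyne becomes a bond of the ring.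

At the saddle point the reacting atoms N5, N9, N7, C3 and C8 form a ring of five atoms. That saddle point and the minima on both sides were optimised at B3LYP-D3(BJ)/def2-SVP, and each further level discussed here is a single point on those geometries. How high is the barrier of this step at each level? How far apart do the levels place it, and what do they give for the reaction energy? The discussion concerns this one saddle point and gives no ruling on which level is right.

Barriers are counted from the separated molecules; unless something else is named they are given in electronic energy, in the gas phase, at B3LYP-D3(BJ)/def2-SVP. The reference value is a barrier of 10.8 kcal/mol in electronic energy above the separated molecules at B3LYP-D3(BJ)/def2-SVP in the gas phase. For the passage from the two molecules to the ring product, the same treatment yields a -79.7 kcal/mol reaction energy in electronic energy between the separate, relaxed molecules of the two sides at B3LYP-D3(BJ)/def2-SVP in the gas phase.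

What happens when the basis set alone is exchanged? The calculation arrives at a barrier of 9.9 kcal/mol in electronic energy above the separated molecules at B3LYP-D3(BJ)/6-31G(d)//B3LYP-D3(BJ)/def2-SVP in the gas phase. For the overall step it has a -80.5 kcal/mol reaction energy in electronic energy between the separate, relaxed molecules of the two sides at B3LYP-D3(BJ)/6-31G(d)//B3LYP-D3(BJ)/def2-SVP in the gas phase. In electronic energy in the gas phase, the change from B3LYP-D3(BJ)/def2-SVP to B3LYP-D3(BJ)/6-31G(d)//B3LYP-D3(BJ)/def2-SVP moves the barrier, counted from the separated molecules, by 0.8 kcal/mol, which counts as about the same.

The remaining three levels exchange both the functional and the basis set, and the question for each is the same. The first of them brings a barrier of 16.1 kcal/mol in electronic energy above the separated molecules at ωB97X-D/6-311+G(d,p)//B3LYP-D3(BJ)/def2-SVP in the gas phase. Beside that barrier stands a -80.1 kcal/mol reaction energy in electronic energy between the separate, relaxed molecules of the two sides at ωB97X-D/6-311+G(d,p)//B3LYP-D3(BJ)/def2-SVP in the gas phase. In electronic energy in the gas phase, the change from B3LYP-D3(BJ)/def2-SVP to ωB97X-D/6-311+G(d,p)//B3LYP-D3(BJ)/def2-SVP raises the barrier, counted from the separated molecules, by 5.3 kcal/mol.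

The second single point of this group gives a barrier of 16.2 kcal/mol in electronic energy above the separated molecules at ωB97M-V/def2-TZVP//B3LYP-D3(BJ)/def2-SVP in the gas phase. Its value for the overall step is a -79.0 kcal/mol reaction energy in electronic energy between the separate, relaxed molecules of the two sides at ωB97M-V/def2-TZVP//B3LYP-D3(BJ)/def2-SVP in the gas phase. In electronic energy in the gas phase, the change from B3LYP-D3(BJ)/def2-SVP to ωB97M-V/def2-TZVP//B3LYP-D3(BJ)/def2-SVP raises the barrier, counted from the separated molecules, by 5.5 kcal/mol.

The last level in this comparison yields a barrier of 18.6 kcal/mol in electronic energy above the separated molecules at M06-2X/def2-TZVP//B3LYP-D3(BJ)/def2-SVP in the gas phase. For the overall step it gives a -76.2 kcal/mol reaction energy in electronic energy between the separate, relaxed molecules of the two sides at M06-2X/def2-TZVP//B3LYP-D3(BJ)/def2-SVP in the gas phase. In electronic energy in the gas phase, the change from B3LYP-D3(BJ)/def2-SVP to M06-2X/def2-TZVP//B3LYP-D3(BJ)/def2-SVP raises the barrier, counted from the separated molecules, by 7.8 kcal/mol.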